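Here is the step on the board, colleagues: `c1cc(-c2ccc(cc2)[C@@H]2CC=C(c3n2c(n[c:3]3[Cl:6])CCCC)C(=O)O)c(cc1)-c1[nH]nnn1.C1C[NH:5]CC1>>c1cc(-c2ccc([C@H]3n4c(n[c:3](c4C(C(=O)O)=CC3)[NH+:5]3CCCC3)CCCC)cc2)c(cc1)-c1[nH]nnn1.[Cl-:6]`. On seeing these structures the forecaster reasoned that a neutral pair would turn into a charge-separated ion pair. The step is an attack by a neutral amine at a heteroaryl carbon that carries chlorine.

Let us read the drawing together. The substrate holds a five-membered ring with two nitrogens, fused to a six-membered ring that carries the acid group. Cl6 stands on C3, a ring carbon next to a ring nitrogen. N5 is the ring nitrogen of the pyrrolidine. C3-N5 forms and C3-Cl6 breaks. In the drawn product N5 keeps its proton and carries the positive charge, and chloride stands apart as the anion.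

Now we follow the forecaster's argument. The forecaster reasoned that no base would remove the proton from N5. It reasoned that in the gas phase only the attraction between the separating ions and a weak contact of the N5 proton with the leaving chloride should ease that charge. The forecaster judged the ring a poor electrophile. The forecaster thought the ring electron rich, with further density from the nitrogen bearing the benzylic substituent. Some help should come from the neighbouring ring nitrogen and from the conjugated unsaturated acid, but the forecaster judged that help to be weak. The forecaster concluded that the step should be expensive. The forecaster pictured a transition state with charge separation well developed. It reasoned that C3-N5 should be largely formed there. It expected C3-Cl6 to be strongly stretched beyond its normal length.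

We turn to the calculation. Both energies and geometries rest on a neural network potential, OrbMol v2. For everything that follows, gas-phase electronic energy is meant, measured from the complex of both partners. How high is the step? The calculation shows a 31.3 kcal/mol barrier, and the blind forecast of 40.0 kcal/mol for the barrier turned out 8.7 kcal/mol too high. Across the whole step we have a reaction energy of -17.7 kcal/mol, from one end of the path to the other, where the products lie together as an ion pair. Only one starting conformer and arrangement of the partners was followed.

Now we go to the bonds themselves. For what comes next, bond orders (Wiberg) and charges come from GFN2-xTB. The saddle point carries a bond order of 0.49 for C3-N5 at the saddle and a bond order of 0.81 for C3-Cl6.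

We take the lengths one bond at a time. The optimised product has C3-N5 at 1.43 Å at the end of the path. The saddle point has C3-N5 at 1.80 Å in the transition state, and the forecast of 1.62 Å for C3-N5 ended up 0.18 Å too short.

The other bond remains on the board. The reactant side has C3-Cl6 measuring 1.71 Å at the path's reactant end. The saddle point has C3-Cl6 measuring 1.87 Å at the transition state, and the guess of 2.30 Å for C3-Cl6 ended up 0.43 Å too long. The potential was trained to match ωB97M-V in def2-TZVPD. One shift fitted to DFT on steps of this kind lowered the energy of the saddle point by three tenths of a kcal/mol.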